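How far along its path does the saddle point of this step lie, and where does that stand among steps of its kind?

Let us begin at the reactant end of the path, before any bond has started to change. One molecule stands at that end, and the whole step as drawn is `C[n:5]1[n:3][n:4][c:7](-c2ccc(-c3ccc(F)cc3)o2)[n:9]1>>C[N-:5][N+:9]#[C:7]c1ccc(-c2ccc(F)cc2)o1.[N:3]#[N:4]`. The step drawn here, read from left to right, is a loss of dinitrogen from a 2,5-disubstituted tetrazole to a nitrile imine.

Take the reactant, `C[n:5]1[n:3][n:4][c:7](-c2ccc(-c3ccc(F)cc3)o2)[n:9]1`, slowly. A tetrazole is a five-membered ring of four nitrogens and one carbon. Walk round the ring by its labels: N5 is bonded to N3, N3 to N4, N4 to C7, C7 to N9, and N9 back to N5. Only two ring atoms carry a group. N5 carries the methyl group. C7 carries a furan ring, joined through a furan carbon next to the furan oxygen. The other carbon next to that oxygen carries a fluorophenyl group, with the fluorine on the carbon opposite the point of attachment. N9 stands between the two substituted ring atoms and carries nothing. N3 and N4 are neighbours and carry nothing either.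

Now look at the other end of the path, where there are two molecules. One is dinitrogen, `[N:3]#[N:4]`, made of N3 and N4. The other is the nitrile imine `C[N-:5][N+:9]#[C:7]c1ccc(-c2ccc(F)cc2)o1`, an open chain that runs from the methyl group through N5 and N9 to C7 and on to the furan ring. As drawn, N5 bears a formal negative charge and N9 a formal positive charge.

Comparing the two ends tells us which bonds are involved. Two ring bonds break: C7-N4 and N5-N3. Each of them ends at one atom of the N3-N4 pair, so that pair leaves as one unit. No bond forms between atoms that were apart in the reactant. The other three ring bonds survive. N3-N4 stands in the product as the triple bond of dinitrogen, and C7-N9 stands as the triple bond of the nitrile imine. N5 and N9 stay joined, by a single bond as drawn. The methyl group stays on N5, and the furan ring stays on C7.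

Energies are electronic, at B3LYP-D3(BJ)/def2-SVP in the gas phase, counted from the minimum at the reactant end of the path; how far a bond has come means the share made of its change in Wiberg bond order between the path's two ends. This step's barrier is 43.5 kcal/mol and its reaction energy +21.5 kcal/mol. At the saddle point C7-N4 measures 1.81 Å (bond order 0.53) and N5-N3 measures 2.10 Å (bond order 0.37). On the mean the two breaking bonds have come 66% of their way at the saddle point; the 256 steps of its class computed alike show a median of 68%, eight of ten between 67% and 70%: this step lies at the lower edge of that span, within a point of its end. These steps split at their median reaction energy, +19.1 kcal/mol: the less uphill half has its saddle points at a median of 68%, the other half at 68%: within a point of each other: in this class the two halves do not part; this step is of the more uphill half. Three classes, computed alike and ordered by their median reaction energies, each with that median and, behind it, the median of how far the bonds have come at its saddle points: a 1,3-dipolar cycloaddition of an azomethine imine to an alkene, 126 steps: -37.4 kcal/mol, 31%; a [2+2] cycloaddition of two ketenes to a cyclobutane-1,3-dione, 68 steps: -27.8 kcal/mol, 39%; this step's class, 256 steps: +19.1 kcal/mol, 68%. A next step of this step's class has 2 points to allow for around the class's median: eight of ten or more of its steps keep within that.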